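`c1ccc([CH2:2]/[CH:10]=[CH:3]\[CH:8]=[CH:5]/[CH:9]=[CH2:11])nc1>>c1ccc(/[CH:2]=[CH:10]/[CH:3]=[CH:8]\[CH:5]=[CH:9]/[CH3:11])nc1`

`C1CC([CH2:2]/[CH:10]=[CH:3]\[CH:8]=[CH:5]/[CH:9]=[CH2:11])C1>>C1CC(/[CH:2]=[CH:10]/[CH:3]=[CH:8]\[CH:5]=[CH:9]/[CH3:11])C1`

As drawn, from left to right, either reaction is a [1,7]-sigmatropic hydrogen shift.

The open chain stays the same in both reactions: seven carbons in a row, C2, C10, C3, C8, C5, C9 and C11, with double bonds at C10-C3, C8-C5 and C9-C11. C2 is a saturated carbon carrying two hydrogens, one of them H2, and C11 is the methylene end of the chain. The 2-pyridyl member and the cyclobutyl member change the same bonds. The H2-C2 bond breaks and the H2-C11 bond forms. Along the chain, C2-C10, C3-C8 and C5-C9 each rise to a double bond, and C10-C3, C8-C5 and C9-C11 each drop to a single bond. The one thing that differs is the ring on C2, the atom that gives up H2. In the 2-pyridyl member it is a pyridine ring, six atoms with one nitrogen, joined to C2 through the ring carbon next to that nitrogen. In the cyclobutyl member it is a four-membered ring of saturated carbons, joined to C2 through one of them. Each product carries its ring on the alkene carbon C2 at one end of the chain and a methyl group at the other, with C11 as the methyl carbon that holds H2.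

For either member a barrier is the height above the reactant at its lowest located minimum; all barriers here are electronic energies in the gas phase; two barriers that lie 1.0 kcal/mol or less apart count as too close to call; no structure is optimised anew for either level: the geometries are those of B3LYP-D3(BJ)/def2-SVP. At B3LYP/def2-SVP the barrier is 19.3 kcal/mol for the 2-pyridyl member and 23.0 kcal/mol for the cyclobutyl member: the 2-pyridyl member has the lower barrier, by 3.7 kcal/mol. The barriers at B3LYP-D3(BJ)/def2-SVP are 17.2 kcal/mol for the 2-pyridyl member and 20.7 kcal/mol for the cyclobutyl member; between the two lies a gap of 3.5 kcal/mol, the 2-pyridyl member being the lower. The 2-pyridyl member's barrier moves by -2.1 kcal/mol from B3LYP/def2-SVP to B3LYP-D3(BJ)/def2-SVP, the cyclobutyl member's by -2.3 kcal/mol; the cyclobutyl member's barrier less the 2-pyridyl member's makes a gap of +3.7 kcal/mol before the change and of +3.5 kcal/mol after, a move of 0.2 kcal/mol. With 164 pairs of 66 reactions of this class counted, a barrier's move has a median size of 2.3 kcal/mol, a gap's move one of 0.3 kcal/mol, and eight of ten gaps move by no more than 0.5 kcal/mol; among the 94 pairs with a called gap at B3LYP/def2-SVP the order is the same at B3LYP-D3(BJ)/def2-SVP for 88, the other way round for 1 and too close to call for 5; this pair is one of those counted. As for a further pair of this class, the gap at B3LYP/def2-SVP carries over to B3LYP-D3(BJ)/def2-SVP as it is, within 0.5 kcal/mol in eight cases of ten; against a gap's 0.3 kcal/mol, a barrier's own median move is 2.3 kcal/mol: twice as much or more; what is counted is what the change of level does to a pair's gap, not the error of either level. The gap of this pair moves by 0.2 kcal/mol, which lies within the 0.5 kcal/mol that covers eight cases of ten; the order of the two holds, with the 2-pyridyl member the lower at B3LYP/def2-SVP as at B3LYP-D3(BJ)/def2-SVP.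

How often such an estimate holds was counted on some computed cases of the class; for further cases it may hold less often.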